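In `c1ccc([C:1]#[N+:9][S-:3])cc1` a phenyl ring sits on C1, and the chain runs on from C1 through N9 to S3, with the formal positive charge on N9 and the formal negative charge on S3. In `COC[CH:4]=[CH2:8]` a methoxymethyl group sits on C4, with its ether oxygen one carbon away from C4, and C8 is the unsubstituted methylene end of the double bond.

The whole step is drawn as `c1ccc([C:1]#[N+:9][S-:3])cc1.COC[CH:4]=[CH2:8]>>COC[C@@H:4]1[S:3][N:9]=[C:1](c2ccccc2)[CH2:8]1`. As drawn, from left to right, this step is a 1,3-dipolar cycloaddition of a nitrile sulfide to an alkene.

Which bonds have to change to get from the left side to the right? Two bonds form, C1-C8 and S3-C4. C8-C4 drops to a single bond. C1-N9 is drawn triple on the left and double on the right. The product is a five-membered ring of one sulfur, one nitrogen and three carbons. The phenyl ring stays on C1 and the methoxymethyl group stays on C4, which is now also bonded to S3.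

Where does the energy of this step come from in the calculation? The saddle point and the minima on both sides were optimised at B3LYP-D3(BJ)/def2-SVP. Every other level named below is a single point on those same geometries. Unless something else is named, barriers are counted from the separated molecules and given in electronic energy, in the gas phase, at B3LYP-D3(BJ)/def2-SVP. How far does the barrier of this one saddle point differ from level to level, and in which direction? And what becomes of the reaction energy?

Two levels start with the same name as the geometry's own. From B3LYP-D3(BJ)/def2-SVP to B3LYP/6-31G(d)//B3LYP-D3(BJ)/def2-SVP the barrier, counted from the separated molecules, rises by 8.2 kcal/mol; both barriers are in electronic energy in the gas phase. From B3LYP-D3(BJ)/def2-SVP to B3LYP-D3(BJ)/def2-TZVP//B3LYP-D3(BJ)/def2-SVP the barrier, counted from the separated molecules, rises by 2.3 kcal/mol; both barriers are in electronic energy in the gas phase.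

Three levels carry other names. From B3LYP-D3(BJ)/def2-SVP to PBE0-D3(BJ)/def2-TZVP//B3LYP-D3(BJ)/def2-SVP the barrier, counted from the separated molecules, rises by 1.5 kcal/mol; both barriers are in electronic energy in the gas phase. Next, from B3LYP-D3(BJ)/def2-SVP to ωB97M-V/def2-TZVP//B3LYP-D3(BJ)/def2-SVP the barrier, counted from the separated molecules, rises by 4.4 kcal/mol; both barriers are in electronic energy in the gas phase. Then, from B3LYP-D3(BJ)/def2-SVP to ωB97X-D/def2-SVP//B3LYP-D3(BJ)/def2-SVP the barrier, counted from the separated molecules, rises by 3.8 kcal/mol; both barriers are in electronic energy in the gas phase.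

Those are the differences. What do the barriers themselves come to, taken in the same order? With the saddle point and the minima on both sides kept as optimised at B3LYP-D3(BJ)/def2-SVP, the barrier in electronic energy above the separated molecules in the gas phase comes to 4.7 kcal/mol at B3LYP-D3(BJ)/def2-SVP, 12.9 kcal/mol at B3LYP/6-31G(d), 7.0 kcal/mol at B3LYP-D3(BJ)/def2-TZVP, 6.2 kcal/mol at PBE0-D3(BJ)/def2-TZVP, 9.1 kcal/mol at ωB97M-V/def2-TZVP and 8.5 kcal/mol at ωB97X-D/def2-SVP.

There remains the energy of the whole step, from the two separate reactants to the separate ring. The step has a reaction energy that comes to -47.3 kcal/mol in electronic energy between the separate, relaxed molecules of the two sides at B3LYP-D3(BJ)/def2-SVP in the gas phase. The same order continues with a reaction energy that comes to -39.6 kcal/mol in electronic energy between the separate, relaxed molecules of the two sides at B3LYP/6-31G(d)//B3LYP-D3(BJ)/def2-SVP in the gas phase, and then with a reaction energy that comes to -43.4 kcal/mol in electronic energy between the separate, relaxed molecules of the two sides at B3LYP-D3(BJ)/def2-TZVP//B3LYP-D3(BJ)/def2-SVP in the gas phase. Next comes a reaction energy that comes to -54.4 kcal/mol in electronic energy between the separate, relaxed molecules of the two sides at PBE0-D3(BJ)/def2-TZVP//B3LYP-D3(BJ)/def2-SVP in the gas phase. The remaining two entries are a reaction energy that comes to -54.7 kcal/mol in electronic energy between the separate, relaxed molecules of the two sides at ωB97M-V/def2-TZVP//B3LYP-D3(BJ)/def2-SVP in the gas phase and a reaction energy that comes to -54.3 kcal/mol in electronic energy between the separate, relaxed molecules of the two sides at ωB97X-D/def2-SVP//B3LYP-D3(BJ)/def2-SVP in the gas phase.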